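`C/[C:2]([CH:9]=O)=[C:8](\N)[CH:3]=O`

A: Start with the ring of four atoms in which everything happens: C2, C8, C3 and C9. In `C/[C:2]([CH:9]=O)=[C:8](\N)[CH:3]=O` three of its sides are already bonds. C2 and C8 are the two alkene carbons, C9 is the formyl carbon on C2, and C3 is the formyl carbon on C8. The fourth side, from C3 to C9, is open.

B: And the products?

A: `C[C:2]#[C:8]N` and `O=[CH:3][CH:9]=O`. The two formyl carbons leave joined to each other, so C3-C9 forms. C8-C3 breaks and C2-C9 breaks. The methyl group stays on C2 and the amino group stays on C8, and these two carbons end up as the alkyne.

B: Then there are three things to ask. Where on the path does the transition state lie? Do the two breaking bonds go as a pair, or one and then the other? And how high is the barrier?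

A: We need conventions for that. On the bonds, by bond order is meant the Wiberg bond order in the IAO basis, by charge the IAO charge. On the energies, barriers are counted from the minimum at the reactant end of the path; unless something else is named they are given in electronic energy, in the gas phase, at B3LYP-D3(BJ)/def2-SVP.

B: Fine. Begin at the reactant end. Where do the two formyl carbons stand with respect to each other, and what are their bonds to the alkene like?

A: In the calculation, at 1% of the stretch of the path in which the bonds change the electronic energy at B3LYP-D3(BJ)/def2-SVP in the gas phase is 22.9 kcal/mol above the minimum at the reactant end of the path, with C3-C9 at 2.79 Å (bond order 0.01), C8-C3 at 1.51 Å (0.98), C2-C9 at 1.50 Å (0.98).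

B: Next I want the top of the path. Look at the same three sides of the ring there, the gap between the formyl carbons above all, and compare the two bonds to the alkene carbons with each other.

A: The transition state lies at 66% of the stretch of the path in which the bonds change. The computed structure answers your request: at 66% of the stretch of the path in which the bonds change the electronic energy at B3LYP-D3(BJ)/def2-SVP in the gas phase is 96.4 kcal/mol above the minimum at the reactant end of the path, with C3-C9 at 1.74 Å (bond order 0.63), C8-C3 at 2.25 Å (0.19), C2-C9 at 1.55 Å (0.85).

B: The two breaking bonds have distinct values there. What is the sequence over the whole path?

A: Along the path C8-C3 changes before C2-C9. For the new bond and the same partner, along the path C2-C9 lags behind C3-C9.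

B: Is there any stop on the way, a second hump?

A: The path has a single stage.

B: Then the barrier question has one answer per level. What is the height?

A: The path's own top corresponds to a barrier of 96.4 kcal/mol in electronic energy above the minimum at the reactant end of the path at B3LYP-D3(BJ)/def2-SVP in the gas phase.

B: And with the second functional on the same geometries?

A: There the calculation gives a barrier of 93.9 kcal/mol in electronic energy above the minimum at the reactant end of the path at ωB97M-V/def2-TZVP//B3LYP-D3(BJ)/def2-SVP in the gas phase.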